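How high is the barrier that stands between this radical and its new ring? Let us put the step on the board: `C(=O)(NC(=O)N(C[CH:5]=[CH2:6])c1[c:3]cc(nn1)Oc1c(cc(Cl)cc1Cl)Cl)c1c(cccc1F)F>>Fc1cccc(c1C(=O)NC(N1C[C@@H:5]([c:3]2cc(nnc21)Oc1c(cc(Cl)cc1Cl)Cl)[CH2:6])=O)F`. The drawing shows an attack of an aryl radical on an allyl group that makes a five-membered ring.

We read the left side. C3 is the radical carbon, an atom of the six-membered ring with two adjacent nitrogens, and it bears no hydrogen. The ring carbon next to C3 carries a urea nitrogen. That nitrogen holds the allyl group through its methylene, and the two alkene carbons of the allyl group are C5 and C6. The same nitrogen is also bonded to a carbonyl carbon, and the chain goes on to a difluorobenzoyl group. A trichlorophenoxy group stands on the six-membered ring, two atoms from C3.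

Now the bonds. C5-C3 forms. C6-C5 becomes single. Nothing breaks as drawn. In the product, C6 is the radical carbon, a methylene end, and C5 is a new stereocentre.

How long is C5-C3 in the transition state, and what has become of C6-C5 there? The reactant has C6-C5 of length 1.32 Å at the start of the path. The transition state shows a C5-C3 length of 2.33 Å at the saddle point and C6-C5 measuring 1.34 Å in the transition structure. The product has a C5-C3 separation of 1.52 Å at the product end and C6-C5 measuring 1.48 Å in the path's last minimum.

Now for the energies: the zero is the minimum on the reactant side, with gas-phase free energy (low modes after Grimme, 1 atm and 298 K). OrbMol v2 (a neural network potential) gave both geometries and energies. So how high is the climb? The calculation finds a barrier that comes to 1.6 kcal/mol. And where does the step finish, with its radical on the methylene carbon? The step comes out with a reaction energy that comes to -35.6 kcal/mol from one end of the path to the other. One initial conformer lies behind the barrier. The potential approximates ωB97M-V in def2-TZVPD.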